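What happens when this diazo compound with its dimethylamide group meets this alkyne with its difluoromethyl group, and where on the way does the transition state lie?

Good question, and we can take it patiently. Let us start at the reactant end of the path, where the two partners stand as drawn on the left: `CN(C)C(=O)[CH:2]=[N+:5]=[N-:6].C[C:1]#[C:9]C(F)F>>CN(C)C(=O)[C@@H:2]1[N:5]=[N:6][C:9](C(F)F)=[C:1]1C`.

The step drawn here, read from left to right, is a 1,3-dipolar cycloaddition of a diazo compound to an alkyne.

Read the left-hand side atom by atom. In the diazo partner, C2 carries a hydrogen and the dimethylamide group, and it is joined by a double bond to N5. N5 bears a positive formal charge and is joined by a double bond to the terminal N6, which bears a negative formal charge. In the alkyne, C1 and C9 share a triple bond; C1 carries a methyl group and C9 the difluoromethyl group.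

Now read the right-hand side. Two bonds form, C2-C1 and N6-C9, and the product as drawn holds a ring of five atoms: C2, N5, N6, C9 and C1. C1-C9 drops to a double bond, and C2-N5 drops to a single bond. N5 and N6 are joined by a double bond in the product too, and their formal charges are gone. C2 keeps its hydrogen and the dimethylamide group.

Two things are open for now: where the transition state lies along the path, and how high it stands. Before any numbers, a word on conventions: the level is B3LYP-D3(BJ)/def2-SVP in the gas phase, the energies are given in electronic energy and a barrier is counted from the complex of the two partners, unless something else is named, and the bond orders are of Wiberg's kind, in the IAO basis.

To follow the path, keep your eye on two pairs of atoms, C2 with C1 and N6 with C9. Once 23% of the stretch of the path in which the bonds change lies behind, the electronic energy at B3LYP-D3(BJ)/def2-SVP in the gas phase has come to 22.4 kcal/mol above the complex of the two partners; C2-C1 measures 2.36 Å (bond order 0.20), N6-C9 measures 2.36 Å (0.17).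

Where does the transition state lie? 33% of the stretch of the path in which the bonds change lies before the transition state.

How high does it stand? The climb comes out as a barrier of 23.6 kcal/mol above the complex of the two partners, in electronic energy at B3LYP-D3(BJ)/def2-SVP in the gas phase. Right beside it stands a barrier of 24.6 kcal/mol above the complex of the two partners, in electronic energy at ωB97M-V/def2-TZVP//B3LYP-D3(BJ)/def2-SVP in the gas phase. In the optimised structure the reacting atoms form a ring of five atoms, and the carbonyl group on C2 is s-trans.

How far have the bond changes come at the transition state? Judged by how far the bond changes have come at the transition state, 27% on average (under 40% early, over 60% late), the transition state is early; the per cent of the stretch says where it lies on the way, which is another measure. Along the path the bonds change in one stage.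

Past the transition state, look again at the pairs C2 with C1 and N6 with C9. Once 98% of the stretch of the path in which the bonds change lies behind, the electronic energy at B3LYP-D3(BJ)/def2-SVP in the gas phase has come to 26.3 kcal/mol below the complex of the two partners; C2-C1 measures 1.54 Å (bond order 0.98), N6-C9 measures 1.53 Å (1.01).

From the point at 98% of that stretch the energy has 14.6 kcal/mol yet to fall to the minimum at the product end of the path. The calculation gives a -40.9 kcal/mol reaction energy between the minima at the two ends of the path, in electronic energy at B3LYP-D3(BJ)/def2-SVP in the gas phase.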